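`[C@H:3]1([C:2]([N:4]2[CH2:1]C[C@@H]([C@H]([CH2:5]2)N(c2ncnc3c2cc[nH]3)C)C)=[O:6])CCN(Cc2ccccc2)C1=O`

Start with what hangs on the moving bond. On the nitrogen end, N4 sits in a piperidine ring, and its ring neighbours C1 and C5 are both methylene carbons. On the carbon end, C2 carries the carbonyl oxygen O6 and also C3, a ring carbon of a pyrrolidinone whose own ring nitrogen holds a benzyl group. Here is the whole thing: `[C@H:3]1([C:2]([N:4]2[CH2:1]C[C@@H]([C@H]([CH2:5]2)N(c2ncnc3c2cc[nH]3)C)C)=[O:6])CCN(Cc2ccccc2)C1=O`. Past C5 comes the ring carbon with the methylamino link to the pyrrolopyrimidine, while past C1 comes another methylene and then the ring carbon with the methyl group.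

The motion is a rotation around the bond from carbon to nitrogen of a tertiary amide. Everything on N4 turns against everything on C2, with the whole piperidine swinging as a unit. Behind geometries and energies stands OrbMol v2, which is a neural network potential.

The drawing leaves plenty open. Which ring carbon holds the side of O6, and does that swap? Which way do C1 and C5 lean at the top? Does N4 keep its shape on the way up? What happens to C2-N4 and to the carbonyl? How high is the top, and do the ends come out level? Were both ways over the top tried?

Now the answers, point by point. The side of O6 is held by C1 before the turn and by C5 after the turn. Next come the dihedral angles, read from O6 to each ring carbon in turn. The dihedral angle O6-C2-N4-C1 is about 5° before the turn, 59° in the transition state and about -175° after the turn. Before the turn the dihedral angle O6-C2-N4-C5 is about -175°, at the transition state -69°, after the turn about 10°. At the saddle point C1 and C5 straddle the carbonyl plane and lean toward O6. Now N4 itself, the atom carrying C1, C5 and C2. The total of the bond angles around N4 is 360° before the turn, about 335° in the transition structure and 359° after the turn. Then the bonds around the carbonyl carbon. C2-N4 moves from 1.36 Å before the turn to 1.44 Å at the saddle and to 1.36 Å after the turn. C2-O6 is 1.22 Å before the turn, 1.20 Å at the transition state and 1.22 Å after the turn. OrbMol v2 approximates ωB97M-V in def2-TZVPD. C2-C3 passes from 1.52 Å before the turn to 1.51 Å in the transition state and to 1.53 Å after the turn.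

Energies last. Gas-phase electronic energy is meant, counted from the starting minimum. The path passes over a saddle point 15.3 kcal/mol above the start. The barrier comes from one initial conformer. The end lies at 0.8 kcal/mol against the start, which counts as level. Just one of the two paths over the top was computed.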